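`Cl[C:6]([CH:1]=[CH2:9])=[CH2:5].O=C1C=CC(=O)[CH:7]=[C:3]1Cl`

Six carbons carry all the change in this step, and at the saddle point the reacting atoms C9, C1, C6, C5, C7 and C3 close into a ring of six atoms, in the exo arrangement. Four of them belong to the diene `[CH2:9]=[CH:1][C:6](=[CH2:5])Cl`, whose chlorine stands on C6. The other two, C3 and C7, are one ring double bond of the quinone `O=C1C=CC(=O)[C:3](Cl)=[CH:7]1`, and C3 bears that molecule's chlorine. With the labels in place the reaction is `Cl[C:6]([CH:1]=[CH2:9])=[CH2:5].O=C1C=CC(=O)[CH:7]=[C:3]1Cl>>O=C1C=CC(=O)[C@H:7]2[CH2:5][C:6](Cl)=[CH:1][CH2:9][C@@:3]12Cl`.

Reading the drawn structures, two bonds form: C9-C3 is a new bond and C5-C7 is a new bond. C9-C1 drops to a single bond, C6-C5 drops to a single bond, and C3-C7 drops to a single bond. C1-C6 rises to a double bond. The product `O=C1C=CC(=O)[C@:3]2(Cl)[CH2:9][CH:1]=[C:6](Cl)[CH2:5][C@H:7]12` is a bicycle with one chlorine at the ring junction on C3 and the other on the new alkene carbon C6.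

How high is the barrier for this ring closure, how much energy does the step release, and how far does each number depend on the level that is asked? For the energies a convention comes in here: what follows is electronic energy at B3LYP-D3(BJ)/def2-SVP in the gas phase wherever nothing else is named, with each barrier counted from the separated molecules. The saddle point and the minima on both sides were optimised there, and every other level is a single point on those structures. At the geometry's own level the calculation finds an 11.2 kcal/mol barrier in electronic energy above the separated molecules at B3LYP-D3(BJ)/def2-SVP in the gas phase. Beside it stands a reaction energy in electronic energy between the separate, relaxed molecules of the two sides at B3LYP-D3(BJ)/def2-SVP in the gas phase that comes to -44.9 kcal/mol.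

What comes out with the same basis set at the next level? The single points yield a 23.5 kcal/mol barrier in electronic energy above the separated molecules at B3LYP/def2-SVP//B3LYP-D3(BJ)/def2-SVP in the gas phase. As for the shift, set against B3LYP-D3(BJ)/def2-SVP, B3LYP/def2-SVP//B3LYP-D3(BJ)/def2-SVP raises the barrier, counted from the separated molecules, by 12.3 kcal/mol, both in electronic energy in the gas phase. The product side here shows a reaction energy in electronic energy between the separate, relaxed molecules of the two sides at B3LYP/def2-SVP//B3LYP-D3(BJ)/def2-SVP in the gas phase that comes to -33.9 kcal/mol.

Next, still with that basis set, the computed result is a 15.8 kcal/mol barrier in electronic energy above the separated molecules at ωB97X-D/def2-SVP//B3LYP-D3(BJ)/def2-SVP in the gas phase. Set against B3LYP-D3(BJ)/def2-SVP, ωB97X-D/def2-SVP//B3LYP-D3(BJ)/def2-SVP raises the barrier, counted from the separated molecules, by 4.6 kcal/mol, both in electronic energy in the gas phase. For the whole step this level has a reaction energy in electronic energy between the separate, relaxed molecules of the two sides at ωB97X-D/def2-SVP//B3LYP-D3(BJ)/def2-SVP in the gas phase that comes to -52.7 kcal/mol.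

What does the other basis set give? Here the step has a 10.7 kcal/mol barrier in electronic energy above the separated molecules at B3LYP-D3(BJ)/6-31G(d)//B3LYP-D3(BJ)/def2-SVP in the gas phase, along with a reaction energy in electronic energy between the separate, relaxed molecules of the two sides at B3LYP-D3(BJ)/6-31G(d)//B3LYP-D3(BJ)/def2-SVP in the gas phase that comes to -44.0 kcal/mol. Set against B3LYP-D3(BJ)/def2-SVP, B3LYP-D3(BJ)/6-31G(d)//B3LYP-D3(BJ)/def2-SVP moves the barrier, counted from the separated molecules, by 0.5 kcal/mol, which counts as about the same, both in electronic energy in the gas phase. Outside that comparison, ωB97M-V/def2-TZVP, which benchmarks usually find more accurate, gives this step a barrier of 17.7 kcal/mol and a reaction energy of -46.3 kcal/mol on the same geometries.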